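Given `CC[N+:4](C)([O-:6])[CH2:8]C>>CC[N:4](C)[O:6][CH2:8]C`, in which C8-O6 forms and C8-N4 breaks, what happens at the reacting atoms, and where does the barrier of this step stand within its class?

The bonds that change in this step: a carbon-oxygen bond forms and a carbon-nitrogen bond breaks; the members of its class, steps that start from one molecule, drawn from a public data set and recomputed here, share this pattern. The class takes in which changing bonds share an atom and leaves out all else in a structure; in size the members go up to 10 non-hydrogen atoms.

The reactant is an amine oxide, neutral overall, with a formal positive charge on N4 and a formal negative charge on O6. N4 carries four groups: O6, a methyl group, an ethyl group, and a second ethyl group joined through its methylene carbon C8. O6 has N4 as its only bonded neighbour. Besides N4, C8 carries two hydrogens and a methyl group. O6 and C8 are both attached to N4, so they stand one atom apart, and C8 is the atom shared by the two changing bonds. The ethyl group headed by C8 leaves nitrogen for the neighbouring oxygen. The product is an alkoxyamine with no formal charges. Its new bond is C8-O6: O6 now bears N4 and C8, C8 bears O6 in place of N4, and N4 bears three groups, namely O6, the methyl group and the remaining ethyl group.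

Geometries from B3LYP-D3(BJ)/def2-SVP; on them electronic energies in the gas phase, barriers from the minimum at the reactant end of the path. This step's barrier is 55.9 kcal/mol at B3LYP/def2-SVP and 57.0 kcal/mol at B3LYP-D3(BJ)/def2-SVP: it moves by +1.1 kcal/mol. Over 145 steps of the class, computed alike, that change has a median of +0.8 kcal/mol; its middle eight tenths run from +0.2 kcal/mol to +1.2 kcal/mol: this step lies inside that span. The barrier at B3LYP-D3(BJ)/def2-SVP of a next step computed alike is estimated by its barrier at B3LYP/def2-SVP with the class's median added, give or take 0.6 kcal/mol: in the class itself that held for eight of ten or more of the steps. Taken as it is, this step's barrier at B3LYP/def2-SVP misses the one at B3LYP-D3(BJ)/def2-SVP by 1.1 kcal/mol; with the median added it reads 56.7 kcal/mol and misses by 0.3 kcal/mol: within the allowance. This step is itself among the 145 steps counted.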